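`F[Si:1](F)(F)[CH2:8]/[CH:5]=[CH:6]/c1cccnc1>>F[Si:1](F)(F)[C@@H:6](c1cccnc1)[CH:5]=[CH2:8]`

`CC(C)(C)/[CH:6]=[CH:5]/[CH2:8][Si:1](F)(F)F>>CC(C)(C)[C@H:6]([CH:5]=[CH2:8])[Si:1](F)(F)F`

The two reactions drawn here belong to one class: read from left to right, each is a 1,3-silyl shift of an allylsilane.

One group is swapped between these two drawings, the one on C6: the 3-pyridyl member carries a 3-pyridyl ring there, and the tert-butyl member carries a tert-butyl group. That pyridine is a six-membered ring whose nitrogen stands two bonds from the carbon of attachment; a tert-butyl group is a carbon bearing three methyl groups. Everything else is shared. Each starting material is a three-carbon allyl chain, C8, C5 and C6, with a double bond between C5 and C6 and a trifluorosilyl group, silicon Si1 with its three fluorines, on the methylene carbon C8. The silyl group changes ends of the chain: the Si1-C8 bond breaks and the Si1-C6 bond forms. In the same step, C5-C6 drops to a single bond and C8-C5 rises to a double bond. The swapped group sits directly on C6, an atom that gains a bond to silicon, and its own bond to C6 stays as drawn. In each product, C6 holds silicon, hydrogen, the swapped group and a vinyl group made of C5 and the methylene end C8, and it is drawn as a stereocentre.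

The level and the medium stay the same throughout: B3LYP-D3(BJ)/def2-SVP, in the gas phase; two barriers that lie 1.0 kcal/mol or less apart count as too close to call; a barrier means, for both members, the height above the reactant at its lowest located minimum; no structure is optimised anew for the other kind of energy: geometries and harmonic frequencies are those of B3LYP-D3(BJ)/def2-SVP; for the free energies every molecule counts as an ideal gas at 1 atm and 298.15 K.

In electronic energy the barrier is 47.6 kcal/mol for the 3-pyridyl member and 45.8 kcal/mol for the tert-butyl member; the tert-butyl member's is the lower by 1.8 kcal/mol.

In free energy one finds a barrier of 49.0 kcal/mol for the 3-pyridyl member and of 47.7 kcal/mol for the tert-butyl member: the two lie 1.3 kcal/mol apart, and the tert-butyl member has the lower barrier.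

The change from electronic energy to free energy moves the 3-pyridyl member's barrier by +1.4 kcal/mol and the tert-butyl member's by +1.9 kcal/mol; taken as the tert-butyl member's barrier less the 3-pyridyl member's, the gap is -1.8 kcal/mol in electronic energy and -1.3 kcal/mol in free energy, a move of 0.5 kcal/mol.

With 257 pairs of 198 reactions of this class counted, by size, the median move is 0.4 kcal/mol for a barrier and 0.3 kcal/mol for a gap, and eight gaps of ten move by 0.6 kcal/mol or less; counted over the 166 pairs whose gap is called in electronic energy: the same order in free energy in 153, the other order in none, too close to call in 13; this pair is among those counted.

When a further pair of the class is taken up, the estimate of the gap in free energy is the gap in electronic energy, to within 0.6 kcal/mol in eight cases of ten; the barriers themselves move somewhat further: 0.4 kcal/mol in the median against 0.3 kcal/mol, less than twice as far; none of these numbers says how accurate the harmonic treatment is.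

For this pair the gap's move is 0.5 kcal/mol: within the 0.6 kcal/mol that covers eight cases of ten; the tert-butyl member has the lower barrier in electronic energy and in free energy alike: the order holds.

How often such an estimate holds was counted on some computed cases of the class; for further cases it may hold less often.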